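The forecaster saw the two reactants, `C=C[NH:6][NH2:8]` and `O=[C:4]=[NH:5]`, the two products, `[H]/[N:8]=[N:6]\C=C` and `O=[CH:4][NH2:5]`, and the bonds that change between them. It saw no energy, no distance and no bond order. The drawn structures say this much. In the reactant N6 bears the vinyl group and H6, and its neighbour N8 bears H8. In the products the former H6 is bonded to C4 and the former H8 to N5. Two bonds form, C4-H6 and N5-H8, and two bonds break, H6-N6 and H8-N8. The bond N6-N8 rises to a double bond, and N5-C4 drops to a single bond. The reacting atoms H6, N6, N8, H8, N5 and C4 close a ring of six at the saddle point.

The forecaster reasoned that N5 carries a lone pair and that H8 would reach it as a proton. It thought that H6 would reach C4 with the character of a hydride, and it judged that making the bond to this carbon should be the more demanding part. The forecaster therefore expected N5-H8 to be the shorter of the two distances N5-H8 and H6-N6. On the energy, the forecaster argued that turning a hydrazine into a diazene should cost energy and that saturating the cumulated double bond should pay it back. The forecaster concluded that the two sides would lie close in energy and that the transition state should therefore be central. For the barrier, the forecaster assumed a value usual for cyclic double hydrogen transfers with well-matched partners, and it thought that bending the cumulene should keep the barrier from being much smaller.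

Now the saddle point of the calculation. Its four changing distances are 1.23 Å for C4-H6 and 1.56 Å for N5-H8 and 1.55 Å for H6-N6 and 1.11 Å for H8-N8 at the transition state. On the distances from H8 to N5 and from H6 to N6: N5-H8 at the transition state, 1.56 Å, and H6-N6, 1.55 Å, are about the same. How much bonding stands behind these lengths is a matter of bond orders; by bond order is meant the Wiberg bond order in the IAO basis, by charge the IAO charge, at B3LYP-D3(BJ)/def2-SVP on the data set's geometries. The transfer of H6 shows a bond order of 0.61 for C4-H6 at the transition state and a bond order of 0.28 for H6-N6. The transfer of H8 shows a bond order of 0.25 for N5-H8 and a bond order of 0.65 for H8-N8. As shares of each bond's change: C4-H6 has made 68% of its change in bond order, and N5-H8 has made 28% of its change in bond order. On the two breaking bonds: H6-N6 has made 70% of its change in bond order, and H8-N8 has made 30% of its change in bond order. Over the four: on average the four forming and breaking bonds stand at 49% of their change in bond order. The two hydrogen atoms carry 0.10 e on H6 and 0.28 e on H8.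

The height of this saddle point needs a convention: barriers are counted from the separate reactants, each as the data set optimised it on its own; unless something else is named they are given in electronic energy, in the gas phase, at B3LYP-D3/TZVP. The RGD1 data set gives the energies, at B3LYP-D3/TZVP; ours, on the set's geometries, are the bond orders and charges, at B3LYP-D3(BJ)/def2-SVP; the set assigned the saddle point to this reaction with a trained classifier, and it reports no path followed from it at a DFT level. The calculation gives a barrier of 51.7 kcal/mol in electronic energy at B3LYP-D3/TZVP in the gas phase (above the separate reactants, each as the data set optimised it on its own). Between the two sides it gives a reaction energy of 10.9 kcal/mol in electronic energy at B3LYP-D3/TZVP in the gas phase (between the molecules of the two sides, each as the data set optimised it on its own). At this level the calculation thus finds the reaction more uphill than the forecaster's guess of two sides close in energy. For the way back it gives a 40.8 kcal/mol reverse barrier in electronic energy at B3LYP-D3/TZVP in the gas phase (above the separate products, each as the data set optimised it on its own).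

The verdicts come item by item. On the barrier: the blind forecast of 32.0 kcal/mol for the barrier in electronic energy at B3LYP-D3/TZVP in the gas phase (above the separate reactants, each as the data set optimised it on its own) lies 19.7 kcal/mol under the calculated value. On the forming bond to N5: the blind forecast of 1.27 Å for N5-H8 at the transition state is 0.29 Å shorter than the calculated value. On the breaking bond at N6: the forecast of 1.32 Å for H6-N6 is 0.23 Å shorter than the calculated value. On the position of the transition state: the blind forecast that the transition state would be central holds: the transition state is central.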